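Bonds to be made and broken, by label: `C[C@H:2]1[N:8]=[N:1][CH2:9][CH:7]=[C:4]1C(=O)C(F)(F)F>>C/[CH:2]=[C:4](/C(=O)C(F)(F)F)[CH:7]=[CH2:9].[N:8]#[N:1]`. The step drawn here, read from left to right, is a retro-Diels-Alder loss of dinitrogen from a 3,6-dihydropyridazine to a diene. C2-N8 and C9-N1 are the two bonds that break, and no pair of atoms that starts apart ends up joined. The reactant is a six-membered ring, running C2, N8, N1, C9, C7, C4, with a double bond between N1 and N8 and another between C4 and C7. C2 is a stereocentre carrying a methyl group and one hydrogen. C4 carries a trifluoroacetyl group, its carbonyl carbon bonded directly to the ring. C7 has one hydrogen, and C9 is a methylene carbon. On the product side, N1-N8 rises to a triple bond in free dinitrogen. C2-C4 rises to a double bond, C7-C9 rises to a double bond, and C4-C7 drops to a single bond. The diene is an open chain of four carbons, C2, C4, C7, C9, with the methyl group on C2, a terminal methylene at C9 and the trifluoroacetyl group on the inner carbon C4. C2 is no longer a stereocentre: it is now a doubly bonded carbon with one hydrogen. The level is B3LYP-D3(BJ)/def2-SVP throughout, and the kind of energy is electronic; barriers are heights above the reactant at its lowest located minimum; every structure stays as optimised in the gas phase; a solvent model changes the energy alone. This step's barrier is 10.7 kcal/mol in the gas phase and 11.8 kcal/mol in a conductor-like polarizable continuum model of toluene; that makes a shift of +1.1 kcal/mol. Looking at all 345 counted steps of this class, a median shift of +1.0 kcal/mol is found, and a span of +0.5 kcal/mol to +1.2 kcal/mol for eight of ten; this step, itself counted, lies within that span. When a further step of the class is taken up, the barrier in the conductor-like model of toluene is estimated as the one in the gas phase plus 1.0 kcal/mol, plus or minus 0.5 kcal/mol, the span's greatest distance from the median; such a margin leaves the continuum model's own error aside. For the step at hand, 10.7 kcal/mol plus 1.0 kcal/mol gives 11.7 kcal/mol, while the conductor-like model of toluene gives 11.8 kcal/mol; the gap, 0.1 kcal/mol, lies inside the margin; without the 1.0 kcal/mol of the rule the gap is 1.1 kcal/mol.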